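In `[H]/N=[CH:3]/[C:5](O)=[C:4](/C)N>>C[CH:4](N)[C:5](O)=[C:3]=N`, the bond C4-H3 has to be made and the bond C3-H3 has to be broken. A carbon-hydrogen bond forms, a carbon-hydrogen bond breaks, a carbon-carbon single bond becomes a double bond and a carbon-carbon double bond becomes a single bond: this step and the other members of its class, steps that start from one molecule, taken from a public data set and computed anew, share this pattern of bonds. The class takes in which changing bonds share an atom and leaves out all else in a structure; in size the members go up to 8 non-hydrogen atoms. The reactant is an open chain in which an imine unit and a carbon-carbon double bond are joined through the single bond C5-C3. C3 is the imine carbon: it carries a double bond to a nitrogen that bears one hydrogen of its own, and it also carries H3. C5 lies between C3 and C4 and bears a hydroxyl group. C4 is double-bonded to C5 and bears a methyl group and an amino group. The hydroxyl group on C5 and the amino group on C4 make the reactant both an enol and an enamine across the same double bond. Reactant and product are isomers, and the step starts from this one molecule. C3 and C4 are both bonded to C5, and H3 passes from one to the other. At the saddle point the reacting atoms C3, C5, C4 and H3 form a ring of four atoms. C5-C3 rises to a double bond and C5-C4 drops to a single bond. In the product, a ketenimine, C5, C3 and the nitrogen form a cumulated run of two double bonds, and C4 is a saturated carbon bearing the former H3, its methyl group and its amino group. Geometries from B3LYP-D3(BJ)/def2-SVP; on them electronic energies in the gas phase, barriers from the minimum at the reactant end of the path. 77.4 kcal/mol at B3LYP-D3(BJ)/def2-SVP, 79.6 kcal/mol at ωB97M-V/def2-TZVP: this step's barrier moves by +2.2 kcal/mol between the two. The class's own record, 194 steps computed alike: a median move of +2.6 kcal/mol, eight of ten from +1.6 kcal/mol to +4.5 kcal/mol: this step lies inside that span. Take the barrier at B3LYP-D3(BJ)/def2-SVP of a next step computed alike and add the median of its class; the barrier at ωB97M-V/def2-TZVP should lie within 1.9 kcal/mol of that: eight of ten or more of the counted steps lay inside. Taken as it is, this step's barrier at B3LYP-D3(BJ)/def2-SVP misses the one at ωB97M-V/def2-TZVP by 2.2 kcal/mol; with the median added the sum reads 80.0 kcal/mol and misses by 0.4 kcal/mol: within the allowance. This step belongs to the 194 steps counted.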